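The bonds at stake carry their labels in `C[Si](C)(C)[CH:4]=[N+:1]=[N-:6].c1coc([C:2]#[CH:5])n1>>C[Si](C)(C)[C@@H:4]1[N:1]=[N:6][C:2](c2ncco2)=[CH:5]1`: C4-C5 forms and N6-C2 forms. On the diazo side, C4 bears the trimethylsilyl group and one hydrogen, and C4-N1 drops to a single bond. On the alkyne side, C2 bears the oxazole ring, and C5-C2 is drawn triple on the left and double on the right. The product is a ring of five atoms: C4, N1, N6, C2 and C5.

As drawn, from left to right, this step is a 1,3-dipolar cycloaddition of a diazo compound to an alkyne.

The drawing settles which atoms are joined, and it leaves the height of the step open. What, then, does "the barrier" of this step mean? How far does the quoted number move when the kind of energy changes, and how far when only the level of theory changes on fixed structures?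

One convention serves as the reference for what comes next: the setting, unless another is named: electronic energy, ωB97M-V/def2-TZVP//B3LYP-D3(BJ)/def2-SVP, the gas phase, with a barrier measured from the separated molecules. The saddle point, where the reacting atoms form a ring of five atoms, carries a 14.8 kcal/mol barrier above the separated molecules, in electronic energy at ωB97M-V/def2-TZVP//B3LYP-D3(BJ)/def2-SVP in the gas phase.

Zero-point energy is the first term to take up, and with it the same saddle point carries a 15.6 kcal/mol barrier above the separated molecules, in electronic energy with zero-point energy at ωB97M-V/def2-TZVP//B3LYP-D3(BJ)/def2-SVP in the gas phase. Seen from the geometry's own level, the barrier, counted from the separated molecules, moves by 0.8 kcal/mol when electronic energy with zero-point energy takes the place of electronic energy at B3LYP-D3(BJ)/def2-SVP in the gas phase: the two values count as about the same. Enthalpy comes next, with a 15.3 kcal/mol barrier above the separated molecules, in enthalpy at ωB97M-V/def2-TZVP//B3LYP-D3(BJ)/def2-SVP in the gas phase. On that same geometry level, the barrier, counted from the separated molecules, moves by 0.5 kcal/mol when enthalpy takes the place of electronic energy at B3LYP-D3(BJ)/def2-SVP in the gas phase: the two values count as about the same.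

The step to free energy is the next question. The calculation arrives at a 27.9 kcal/mol barrier above the separated molecules, in free energy (harmonic, 1 atm) at ωB97M-V/def2-TZVP//B3LYP-D3(BJ)/def2-SVP in the gas phase. Beside that figure stands a shift of its own: the barrier, counted from the separated molecules, rises by 13.1 kcal/mol when free energy (harmonic, 1 atm) takes the place of electronic energy at B3LYP-D3(BJ)/def2-SVP in the gas phase. With the low modes treated after Grimme, the saddle point carries a 29.1 kcal/mol barrier above the separated molecules, in free energy (low modes after Grimme, 1 atm) at ωB97M-V/def2-TZVP//B3LYP-D3(BJ)/def2-SVP in the gas phase.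

The standard state of a free energy for dissolved molecules names the reference concentration at which each species is counted, a fixed amount of substance per unit volume. On that footing the harmonic treatment yields a 26.0 kcal/mol barrier above the separated molecules, in free energy (harmonic, 1 M) at ωB97M-V/def2-TZVP//B3LYP-D3(BJ)/def2-SVP in the gas phase. The treatment after Grimme yields a 27.2 kcal/mol barrier above the separated molecules, in free energy (low modes after Grimme, 1 M) at ωB97M-V/def2-TZVP//B3LYP-D3(BJ)/def2-SVP in the gas phase. In terms of the shift, the barrier, counted from the separated molecules, rises by 12.4 kcal/mol when free energy (low modes after Grimme, 1 M) takes the place of electronic energy at B3LYP-D3(BJ)/def2-SVP in the gas phase.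

The remaining question concerns the level of theory, with the geometries held fixed. Level after level on the same structures (the saddle point and the minima on both sides, from B3LYP-D3(BJ)/def2-SVP), the barrier in electronic energy above the separated molecules in the gas phase reads 10.2 kcal/mol at B3LYP-D3(BJ)/def2-SVP, 16.6 kcal/mol at B3LYP/6-31G(d), 16.3 kcal/mol at M06-2X/def2-TZVP, 14.3 kcal/mol at ωB97X-D/6-311+G(d,p) and 14.8 kcal/mol at ωB97M-V/def2-TZVP. Each of these can be set against the geometry's own level. From B3LYP-D3(BJ)/def2-SVP to B3LYP/6-31G(d)//B3LYP-D3(BJ)/def2-SVP the barrier, counted from the separated molecules, rises by 6.4 kcal/mol; both barriers are in electronic energy in the gas phase. For the Minnesota functional, from B3LYP-D3(BJ)/def2-SVP to M06-2X/def2-TZVP//B3LYP-D3(BJ)/def2-SVP the barrier, counted from the separated molecules, rises by 6.1 kcal/mol; both barriers are in electronic energy in the gas phase. For the dispersion-corrected range-separated functional, from B3LYP-D3(BJ)/def2-SVP to ωB97X-D/6-311+G(d,p)//B3LYP-D3(BJ)/def2-SVP the barrier, counted from the separated molecules, rises by 4.1 kcal/mol; both barriers are in electronic energy in the gas phase.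

The path ends in the ring. The geometry's own level gives a reaction energy of -51.1 kcal/mol between the minima at the two ends of the path, in electronic energy at B3LYP-D3(BJ)/def2-SVP in the gas phase. The reference level gives a reaction energy of -55.4 kcal/mol between the minima at the two ends of the path, in electronic energy at ωB97M-V/def2-TZVP//B3LYP-D3(BJ)/def2-SVP in the gas phase.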